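Two bonds have to be broken in `C=[C:7]1[O:6][C:3](=O)[C@@:1]1(C)C(OC)OC>>C=[C:7]=[O:6].COC(OC)[C:1](C)=[C:3]=O`: C1-C7 and C3-O6. The step drawn here, read from left to right, is a [2+2] cycloreversion of a 4-alkylidene beta-lactone to two ketenes.

Take the reactant, `C=[C:7]1[O:6][C:3](=O)[C@@:1]1(C)C(OC)OC`, and walk through it atom by atom. It is built on a four-membered ring, and that ring is a lactone. Going round it, C1 is joined to C3, C3 to O6, O6 to C7, and C7 back to C1. C3 is the lactone carbonyl carbon, and it bears a ring-external oxygen through a double bond. O6 is the ring oxygen, placed between that carbonyl carbon and C7. C7 bears a methylene group through a double bond, and this methylene end has two hydrogens and no other substituent.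

C1 has no hydrogen. Besides its two ring neighbours, C3 and C7, it bears a methyl group and a dimethoxymethyl group. That group is a single carbon with one hydrogen and two methoxy groups, so both methoxy oxygens stand on the carbon next to C1. The four neighbours of C1 are all different, and the drawing gives this centre a defined configuration.

Now cut the ring. C1-C7 breaks, and C3-O6 breaks. These two cuts lie opposite each other in the ring, so it falls into two fragments of two ring atoms each. One fragment has C7 and O6, along with the methylene group. Here O6-C7 rises to a double bond, and the result is `C=[C:7]=[O:6]`, the parent ketene, with no substituent on its methylene end.

The other fragment has C1 and C3. Here C1-C3 rises to a double bond, and the result is `COC(OC)[C:1](C)=[C:3]=O`. C3 still bears its carbonyl oxygen. C1 still bears the methyl group and the dimethoxymethyl group, and these two now stand on the end of a ketene. C1 has three neighbours in this product, so the defined configuration of the reactant is gone. The dimethoxymethyl group itself comes through the step as drawn, with both methoxy groups in place.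

Energies are electronic, at B3LYP-D3(BJ)/def2-SVP in the gas phase, counted from the minimum at the reactant end of the path; how far a bond has come means the share made of its change in Wiberg bond order between the path's two ends. 48.5 kcal/mol up to the saddle point, +23.7 kcal/mol from end to end of the path. The saddle point has C1-C7 at 1.70 Å (bond order 0.65) and C3-O6 at 2.40 Å (bond order 0.14). At the saddle point the two breaking bonds have come 60% of their way on the mean; its class, 53 steps computed alike, has a median of 57%, with eight of ten from 54% to 62%: this step lies inside that span. These steps split at their median reaction energy, +24.5 kcal/mol: the less uphill half has its saddle points at a median of 60%, the other half at 56%: in this class the bonds have come further at the saddle points of the less uphill steps; this step is of the less uphill half. Its class beside two others computed alike, in the order of their median reaction energies; each gives that median and the median of how far the bonds have come at the saddle points: a 1,3-dipolar cycloaddition of a carbonyl oxide to an alkene, 66 steps: -52.5 kcal/mol, 21%; a concerted [3,3] rearrangement of an O-allylic thiono compound to the S-allylic thiolo compound, 38 steps: -10.3 kcal/mol, 43%; this step's class, 53 steps: +24.5 kcal/mol, 57%. Of every 100 steps of this step's class 0 have the bond in C1-C7's place further along at the saddle point, 98 the one in C3-O6's place, and in 2 the two are level or no call can be made; in this step C3-O6 is the further along. A next step of this step's class has 5 points to allow for around the class's median: eight of ten or more of its steps keep within that.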